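Let us begin at the reactant end of the path, with every bond of the bicycle as drawn. This is the step we are going to follow: `C[C@:2]12[C@@H](C(F)(F)F)[C@H](C=O)[C@H:4]([CH:3]=[N:6]1)[N:9]=[N:5]2>>C[C:2]1=[N:6][CH:3]=[CH:4][C@@H](C=O)[C@@H]1C(F)(F)F.[N:9]#[N:5]`.

The step drawn here, read from left to right, is a retro-Diels-Alder loss of dinitrogen from the bicyclic adduct of an azine and an alkene.

Take the left side atom by atom, with the labels in front of you. What is C2? It is a carbon with four single bonds: to the methyl group, to N5, to N6 and to the ring carbon that carries the trifluoromethyl group. What is C4? It is a carbon bonded to N9, to C3, to the ring carbon that carries the aldehyde group, and to one hydrogen. These two atoms are the bridgeheads, and three bridges of two atoms each join them. One bridge is N5 and N9, doubly bonded to each other. Another is N6 and C3, also doubly bonded. The third is the pair of ring carbons with the two substituents.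

Now the right side. You see a ring of six atoms, one of them nitrogen, and a separate molecule of dinitrogen. What has to go? The bridge of N5 and N9 leaves, so C2-N5 breaks and N9-C4 breaks. Those are the two bonds that break, and no bond forms between atoms that were apart on the left. The rest is a shift of bond order. C2-N6 rises to a double bond, C4-C3 rises to a double bond, C3-N6 drops to a single bond, and N5-N9 becomes the triple bond of dinitrogen.

So you have three questions to keep in mind. Where on the path does the transition state lie? How high is it? And do C2-N5 and N9-C4 change together, or one after the other?

Two conventions, then we walk. What follows is electronic energy at B3LYP-D3(BJ)/def2-SVP in the gas phase wherever nothing else is named, with each barrier counted from the minimum at the reactant end of the path. By bond order is meant the Wiberg bond order in the IAO basis, by charge the IAO charge.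

Put your finger on the two bonds that break, and read their lengths and bond orders at an opening stop on the climb. 5% into the stretch of the path in which the bonds change, the electronic energy at B3LYP-D3(BJ)/def2-SVP in the gas phase stands at 2.0 kcal/mol above the minimum at the reactant end of the path; C2-N5 is 1.61 Å long (bond order 0.82), N9-C4 is 1.61 Å long (0.84).

So where is the top? The transition state lies at 25% of the stretch of the path in which the bonds change. Judged by how far the bond changes have come, the transition state is early.

And how high is that top? The climb comes out as a 6.1 kcal/mol barrier in electronic energy above the minimum at the reactant end of the path at B3LYP-D3(BJ)/def2-SVP in the gas phase. Beside it stands a 9.7 kcal/mol barrier in electronic energy above the minimum at the reactant end of the path at ωB97M-V/def2-TZVP//B3LYP-D3(BJ)/def2-SVP in the gas phase.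

Now your last question. How many stages has the path? The path has a single stage. And what do the two breaking bonds do relative to each other? Along the path N9-C4 and C2-N5 change together. Where along the stretch does each reach the middle of its change? C2-N5 is half changed at 34% of the stretch of the path in which the bonds change, and N9-C4 is half changed at 33% of that stretch. And at the saddle point itself? At the transition state, N9-C4 and C2-N5 are about equally far along.

Look again at the same two bonds, now at a stop beyond the saddle point. 76% into the stretch of the path in which the bonds change, the electronic energy at B3LYP-D3(BJ)/def2-SVP in the gas phase stands at 15.5 kcal/mol below the minimum at the reactant end of the path; C2-N5 is 2.28 Å long (bond order 0.10), N9-C4 is 2.32 Å long (0.10).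

At 76% of that stretch the path is not yet at its end: the energy there lies 20.2 kcal/mol above the minimum at the product end of the path. The calculation gives a -35.7 kcal/mol reaction energy in electronic energy between the minima at the two ends of the path at B3LYP-D3(BJ)/def2-SVP in the gas phase.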